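The case concerns two small partners, and the groups around their reacting atoms can be read directly from the drawing. In `C[C:3]#[N+:2][CH2-:1]` a methyl group sits on C3, N2 stands between C3 and C1, and C1 is a methylene end that carries two hydrogens and a formal negative charge, while N2 carries a formal positive charge. In `c1ccc([C:6]#[CH:9])nc1` the triple bond C6-C9 has two unlike ends. C6 bears a pyridyl ring, attached through the ring carbon next to the ring nitrogen, and C9 bears a single hydrogen.

Each end of `C[C:3]#[N+:2][CH2-:1]` must find one end of the triple bond, and that can happen in two ways. On the path named substituted carbon at substituted carbon, C3 bonds to C6 and C1 bonds to C9, as drawn in `C[C:3]#[N+:2][CH2-:1].c1ccc([C:6]#[CH:9])nc1>>C[C:3]1=[N:2][CH2:1][CH:9]=[C:6]1c1ccccn1`. The methyl-bearing and pyridyl-bearing carbons become neighbours in the product `C[C:3]1=[N:2][CH2:1][CH:9]=[C:6]1c1ccccn1`. On the path named substituted carbon at unsubstituted carbon, C3 bonds to C9 and C1 bonds to C6, as drawn in `C[C:3]#[N+:2][CH2-:1].c1ccc([C:6]#[CH:9])nc1>>C[C:3]1=[N:2][CH2:1][C:6](c2ccccn2)=[CH:9]1`. In the product `C[C:3]1=[N:2][CH2:1][C:6](c2ccccn2)=[CH:9]1`, the pyridyl-bearing carbon stands beside the methylene carbon, and the hydrogen-bearing carbon separates the two substituted ring atoms. Either way a five-membered ring results, with the ring nitrogen double-bonded to the carbon that carries the methyl group. C6-C9 is drawn as a triple bond in the reactant and as a double bond in both products. The two paths therefore share their starting structures and their kinds of new bond, and they differ in which atoms are paired.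

From the structures alone, the forecaster reasoned that C1 would be the nucleophilic end and that C3 would be the electrophilic end, which is probably mistaken, since the nucleophilic end of a simple nitrile ylide is usually the nitrile carbon, here C3. It reasoned that the pyridyl ring would leave C9 the better acceptor and would take up any negative charge developing at C6. From those premises, the forecaster argued that pairing C1 with C9 and C3 with C6 would give the favourable electronic match. Placing the methyl and pyridyl groups on adjacent ring atoms should carry a penalty; the forecaster judged that the electronic preference would outweigh it. The forecaster expected that the substituted carbon at substituted carbon path would have the lower barrier.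

What follows is electronic energy at ωB97M-V/def2-TZVP on geometries from B3LYP-D3(BJ)/def2-SVP in the gas phase, with each barrier counted from the separated molecules, wherever nothing else is named. The blind forecast that the substituted carbon at substituted carbon path would have the lower barrier does not hold: the barrier in electronic energy above the separated molecules at ωB97M-V/def2-TZVP//B3LYP-D3(BJ)/def2-SVP in the gas phase on the substituted carbon at substituted carbon path, 4.8 kcal/mol, and that on the substituted carbon at unsubstituted carbon path, 5.6 kcal/mol, are about the same.

Stated as a single separation, the barrier in electronic energy above the separated molecules at ωB97M-V/def2-TZVP//B3LYP-D3(BJ)/def2-SVP in the gas phase of the substituted carbon at unsubstituted carbon path and that of the substituted carbon at substituted carbon path lie 0.8 kcal/mol apart, which counts as about the same. The substituted carbon at substituted carbon path and the substituted carbon at unsubstituted carbon path lie too close to name a winner.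

The saddle points themselves remain to be examined, bond by bond. For this purpose, by bond order is meant the Wiberg bond order in the IAO basis, at B3LYP-D3(BJ)/def2-SVP. Of the pair drawn in `C[C:3]#[N+:2][CH2-:1].c1ccc([C:6]#[CH:9])nc1>>C[C:3]1=[N:2][CH2:1][CH:9]=[C:6]1c1ccccn1`, C3-C6 has made 15% of its change in bond order at the transition state of the substituted carbon at substituted carbon path, and C1-C9 has made 19% of its change in bond order. The rival pairing closes its ring through C3-C9 and C1-C6. In the calculation, C3-C9 has made 21% of its change in bond order at the transition state of the substituted carbon at unsubstituted carbon path, and C1-C6 has made 14% of its change in bond order.

As for the position of the saddle points along the two paths, the transition state is early in both paths. Set side by side, the mean share of their change in bond order that the two forming bonds have made at the transition state of the substituted carbon at substituted carbon path, 17%, and that at the transition state of the substituted carbon at unsubstituted carbon path, 17%, are about the same. On the balance between the two new bonds at each saddle point, the synchronicity at the transition state of the substituted carbon at substituted carbon path, 0.88, is larger than that at the transition state of the substituted carbon at unsubstituted carbon path, 0.79.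

The two products stand at the other end of the paths, and the reaction energy in electronic energy between the separate, relaxed molecules of the two sides at ωB97M-V/def2-TZVP//B3LYP-D3(BJ)/def2-SVP in the gas phase on the substituted carbon at unsubstituted carbon path, -100.7 kcal/mol, is lower than that on the substituted carbon at substituted carbon path, -99.1 kcal/mol. One further comparison concerns the barriers again, and the barrier in electronic energy above the separated molecules at B3LYP-D3(BJ)/def2-SVP in the gas phase on the substituted carbon at substituted carbon path, 1.8 kcal/mol, and that on the substituted carbon at unsubstituted carbon path, 1.9 kcal/mol, are about the same.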